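Bonds to make and break, labels as in `C[C:1](=[CH2:6])[N-:3][N+:5]#[C:2]c1ccccc1F>>C[C:1]1=[N:3][N:5]=[C:2](c2ccccc2F)[CH2:6]1`: C2-C6 forms, joining the two ends of one open chain, and no bond breaks outright. The reactant is a single molecule whose reacting chain runs C6, C1, N3, N5, C2. C6 is a methylene end, double-bonded to C1. C1 carries a methyl group and is singly bonded to N3. N3 bears a formal negative charge and N5, its neighbour, a formal positive charge. N5 is triple-bonded to C2, and C2 carries a phenyl ring with a fluorine on an ortho carbon. As the chain closes, C1-C6 drops to a single bond, N3-C1 rises to a double bond, and C2-N5 goes from a triple to a double bond. The formal charges on N3 and N5 are gone in the product. That product is a neutral ring of five atoms with its two nitrogens adjacent. C6 is the ring's one saturated carbon, a methylene now bonded to both C1 and C2.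

A card (the numbers of one class's reactions, counted together) of this reaction's class rests on 32 reactions that we have computed ourselves; each is, as drawn, a 1,5-electrocyclisation of an N-vinyl nitrile imine; all of them start from a nitrile imine with a prop-1-en-2-yl group on the end nitrogen and a carbon group on the nitrile carbon or an N-vinyl nitrile imine with a group on the nitrile carbon and none on the vinyl group. A barrier counts from the minimum at the reactant end of the path; all energies are electronic, at ωB97M-V/def2-TZVP//B3LYP-D3(BJ)/def2-SVP in the gas phase. On the card the middle eight tenths of the barriers run from 13.0 kcal/mol to 14.7 kcal/mol, around a median of 13.7 kcal/mol. As an estimate for a member left out, the median of the others has a mean absolute error of 0.6 kcal/mol; for 97% of the members it lies within two kcal/mol. The other members' median gives this reaction 13.7 kcal/mol. Calculated, this reaction's barrier is 14.5 kcal/mol. This barrier lies inside the span in which eight of ten of the card's barriers lie. The estimate is 0.8 kcal/mol too low; this miss is larger than the card's mean error, 0.6 kcal/mol. At the saddle point, the card has C2-C6 between 2.40 Å and 2.42 Å in eight of ten reactions and estimates 2.41 Å; calculated: 2.41 Å.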